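`[Pd:1]([Cl:5])(<-[P:4](C)(C)C)[C@H:2]([CH2:3]c1c2ncn(Cc3c(cc(C)cn3)C)c2nc(N)n1)C(=O)OC`

I begin with what stays put. The ester stays on C2. The fused ring with its side arm stays on C3. The bond C2-C3 stays too.

`[Pd:1]([Cl:5])(<-[P:4](C)(C)C)[C@H:2]([CH2:3]c1c2ncn(Cc3c(cc(C)cn3)C)c2nc(N)n1)C(=O)OC>>[PdH:1]<-1([Cl:5])(<-[CH:3](c2c3c(n(cn3)Cc3ncc(C)cc3C)nc(N)n2)=[CH:2]1C(=O)OC)<-[P:4](C)(C)C`

In kind, the step is a beta-hydride elimination at palladium. The ligands of Pd1 at the start include trimethylphosphine and chloride. Behind both geometries and energies stands OrbMol v2, a neural network potential. At the start H3 and C3 are held by Pd1 in an agostic contact that is not drawn. By the drawing, Pd1-H3 forms, and C3-H3 breaks; C3 joins Pd1 as part of the bound alkene. At the start C2 stands across Pd1 from P4, at the end the former H3 from Cl5; rearranged forms were not examined. At the end the two groups on the bound alkene stand on opposite sides of the double bond. The forecast had the kind of step, the drawing and a short note on the start, and no number.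

The forecaster saw a complex already held together, with C3-H3 leaning into the open site on Pd1 opposite the chloride, and reasoned that no price had to be paid for freeing a site. It pictured H3 sliding from carbon to metal while C2 and C3 turned into the plane of a side-on alkene, a shift it thought cheap on a palladium centre that it mistook for cationic in character, though the complex is neutral, with chloride bound. It credited the ester with making the new alkene electron-poor and ready to accept electrons from Pd1, and the ring on C3 with conjugating with that alkene. Against this it set the bulky ring swinging toward the phosphine or chloride, the hindered C3, an ester that left the alkyl bond less rich, and a ring too electron-poor to make C3-H3 very hydridic, and it judged that these effects roughly cancelled and left the barrier low. In the product it liked hydride opposite chloride and disliked alkene opposite the strongly donating phosphine, and it judged that the lost metal-carbon bond was only partly repaid, which made the step slightly uphill. It placed the saddle point late, with H3 almost on Pd1 and well stretched away from C3.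

I turn to the calculation. OrbMol v2 was fitted to ωB97M-V/def2-TZVPD; a small network taught at this level on like steps corrected the electronic energies. I take the energies now. The scale is gas-phase electronic energy, from the starting form. I reach a saddle point 2.5 kcal/mol above the start. The path was traced from a single starting conformer. The guess for the barrier, 6.0 kcal/mol, came out 3.5 kcal/mol too high. The end lies 1.4 kcal/mol below the start. The guess of 3.0 kcal/mol for the end minus the start proved 4.4 kcal/mol too high. I write two notes in my margin. In one direction, forward or back, the barrier lies near the method's error. Zero-point energy is not part of the electronic energies, and a hydrogen moves in this step.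

I follow H3. C3-H3 is 1.21 Å in the reactant form and 1.64 Å in the transition state. For C3-H3 at the saddle point the forecast came to 1.50 Å, 0.14 Å too short. At the transition state Pd1-H3 is 1.56 Å, in the product form 1.54 Å. The guess for Pd1-H3 at the transition state, 1.60 Å, turned out 0.04 Å too long. At the transition state the angle C3-H3-Pd1 is 88°, in the product form 69°. I look at the carbon frame. Pd1-C3 passes from 2.26 Å in the reactant form to 2.23 Å at the transition state. Pd1-C2 comes to 2.14 Å at the saddle, against 2.04 Å in the reactant form and 2.27 Å in the product form. C2-C3 measures 1.41 Å at the saddle point, against 1.48 Å in the reactant form and 1.36 Å in the product form. I finish on the other neighbours of the metal. In the reactant form Pd1-Cl5 is 2.31 Å, at the transition state 2.37 Å, in the product form 2.41 Å. In the reactant form Pd1-P4 is 2.32 Å, at the transition state 2.27 Å, in the product form 2.23 Å.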